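The forecaster could see the two drawn structures, the list of bonds that change, the method and the medium; it could see no energy, no optimised geometry and no bond order. The reactant is `CC(=O)C=C=O`, written with labels as `C[C:1](=O)[CH:6]=[C:5]=[O:2]`, and the product is `[CH:6]#[C:5][O:2][C:1](C)=O`. In the reactant the acetyl carbon C1 is attached to C6, which carries one hydrogen and is doubly bonded to C5, and C5 in turn is doubly bonded to the terminal oxygen O2. In the product C1 sits on O2, and the two carbons C5 and C6 are drawn with a triple bond between them. The acetyl group therefore migrates from one end of a chain of three atoms to the other. C1-O2 forms and C1-C6 breaks. The reacting atoms C1, C6, C5 and O2 make up a ring of four atoms at the transition state.

The forecaster reasoned that the migrating carbon could be taken up by a lone pair on the oxygen lying in the plane of the molecule. It thought that the shift would then escape the orbital crossing that otherwise forbids such a migration. The forecaster assumed that the carbonyl of the acetyl group would help by taking up electron density during the shift. The forecaster judged the reactant to be the stabler side, since it pictured a conjugated reactant with a strong bond between carbons and a poorly stabilised ester as the product. From this it expected an endothermic step, and it expected the forward barrier to be correspondingly large. Because the step was thought to be endothermic, the transition state should resemble the product and was expected to be late. The breaking bond was expected to be quite stretched at that point, while the forming bond should already be fairly short.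

The geometry of the saddle point comes before its energy. For the forming bond, the optimised structure has a C1-O2 distance of 2.00 Å at the transition state, against a C1-O2 distance of 1.41 Å at the product end of the path. On this distance, the blind forecast of 1.85 Å for C1-O2 at the transition state came out 0.15 Å too short, which counts as a hit. The breaking bond starts from a C1-C6 distance of 1.48 Å at the reactant end of the path, and the saddle point shows a C1-C6 distance of 2.44 Å at the transition state. The forecast of 1.95 Å for C1-C6 came out 0.49 Å too short.

How much bonding remains at these distances is a question for the bond orders; bond orders are Wiberg bond orders in the IAO basis and charges are IAO charges, at B3LYP-D3(BJ)/def2-SVP. The analysis finds C1-O2 with a bond order of 0.26 at the transition state and C1-C6 with a bond order of 0.18. The two bonds of the chain that only change their order stand at C6-C5 with a bond order of 2.26 and C5-O2 with a bond order of 1.39. Expressed as progress, C1-O2 has made 25% of its change in bond order, and C1-C6 has made 86% of its change in bond order. Between the two, at the transition state, C1-C6 is further along than C1-O2, and the calculation assigns a synchronicity of 0.45 at the transition state. The path has a single stage. For the pair of bonds, the two forming and breaking bonds have made 56% of their change in bond order on average at the transition state. As to the place of the saddle point on the path, the blind forecast that the transition state would be late does not hold: this is a central transition state.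

The charges describe the migrating carbon and the two atoms between which it moves. C1 carries 0.38 e on C1 at the reactant end of the path and 0.53 e on C1 at the transition state. The oxygen that receives it has -0.24 e on O2 at the reactant end of the path and -0.45 e on O2 at the transition state. The carbon that it leaves has -0.39 e on C6 at the reactant end of the path and -0.42 e on C6 at the transition state. The guess that the acetyl carbonyl would take up electron density does not hold at its carbon, C1, which becomes more positive.

The energies remain, and their convention is this: barriers are counted from the minimum at the reactant end of the path; unless something else is named they are given in electronic energy, in the gas phase, at ωB97M-V/def2-TZVP//B3LYP-D3(BJ)/def2-SVP. The two minima are separated by a reaction energy in electronic energy between the minima at the two ends of the path at ωB97M-V/def2-TZVP//B3LYP-D3(BJ)/def2-SVP in the gas phase that comes to 36.1 kcal/mol. The climb to the saddle point is a barrier in electronic energy above the minimum at the reactant end of the path at ωB97M-V/def2-TZVP//B3LYP-D3(BJ)/def2-SVP in the gas phase that comes to 73.1 kcal/mol. For this height, the blind forecast of 42.0 kcal/mol for the barrier in electronic energy above the minimum at the reactant end of the path at ωB97M-V/def2-TZVP//B3LYP-D3(BJ)/def2-SVP in the gas phase came out 31.1 kcal/mol too low.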